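Start with the drawing, as a synthetic chemist reads a pair like this: `N#CC[C@:7]1([F:5])[N:3]=[N:2]1` and `COCC[C@@:7]1(F)[N:3]=[N:2]1`. Each molecule holds a ring of three atoms, one carbon and two nitrogens, with a double bond between the nitrogens. The ring carbon, C7, carries a fluorine and a methylene group. The swap sits on that methylene. The cyano member has a carbon triple-bonded to nitrogen there. The methoxymethyl member has a second methylene there, joined to an oxygen that bears a methyl group.

The step as drawn is `N#CC[C@:7]1([F:5])[N:3]=[N:2]1>>N#CC[C:7][F:5].[N:3]#[N:2]`. C7-N3 breaks and C7-N2 breaks in the same step, a nitrogen molecule leaves, and C7 keeps the fluorine and the methylene as its neighbours. The changed group therefore stands one atom away from C7, an atom that loses two bonds, and neither group loses or forms a bond of its own.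

That leaves plain questions for a chemist to put. Does a swap at this distance from C7 reach the barrier? Does it reach the two breaking bonds alike? Where does each step end?

What follows is electronic energy at ωB97M-V/def2-TZVP on geometries from B3LYP-D3(BJ)/def2-SVP in the gas phase, with each barrier counted from the reactant at its lowest located minimum, wherever nothing else is named. In the calculation, going from the cyano member to the methoxymethyl member raises the barrier in electronic energy above the reactant at its lowest located minimum at ωB97M-V/def2-TZVP//B3LYP-D3(BJ)/def2-SVP in the gas phase by 1.5 kcal/mol, from 36.7 kcal/mol to 38.2 kcal/mol.

Now the saddle points. The bond orders are of Wiberg's kind, in the IAO basis, at B3LYP-D3(BJ)/def2-SVP. Where on the path does each one stand? The transition state is early in both members.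

Take the two breaking bonds in turn. In the drawing, C7 holds each ring nitrogen by one single bond. How long is each of these bonds at the saddle point? In the optimised structures, C7-N2 at the transition state of the cyano member, 1.99 Å, is longer than C7-N3, 1.70 Å. For the other member, C7-N3 at the transition state of the methoxymethyl member, 1.72 Å, is shorter than C7-N2, 2.03 Å.

Next, set the two members side by side, starting with the bond that shows a gap between them: C7-N2 at the transition state of the cyano member, 1.99 Å, is shorter than that bond at the transition state of the methoxymethyl member, 2.03 Å. What about the other bond, and the progress of the two bonds as a pair? Here the two members are about the same in the C7-N3 distance, the mean share of their change in bond order that the two breaking bonds have made and the synchronicity, all at the transition state.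

Both steps end with a nitrogen molecule and a fragment in which C7 has only two neighbours. As for where that end lies, the reaction energy in electronic energy between the separate, relaxed molecules of the two sides at ωB97M-V/def2-TZVP//B3LYP-D3(BJ)/def2-SVP in the gas phase for the methoxymethyl member, 8.3 kcal/mol, is higher than that for the cyano member, 5.9 kcal/mol.

Last, the two barriers once again: the barrier in electronic energy above the reactant at its lowest located minimum at B3LYP-D3(BJ)/def2-SVP in the gas phase for the cyano member, 36.3 kcal/mol, and that for the methoxymethyl member, 36.7 kcal/mol, are about the same.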